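The forecaster had before it the two drawn molecules, the product, the bonds that change, the level of theory and the medium. It had no energy, no optimised geometry and no bond order. The drawn reaction is `CC[C:8]#[N+:1][O-:2].O=C1C=C(Cl)C(=O)[CH:3]=[CH:6]1>>CC[C:8]1=[N:1][O:2][C@H:6]2C(=O)C=C(Cl)C(=O)[C@@H:3]12`. As to names, partner A is `CC[C:8]#[N+:1][O-:2]`, which bears N1, O2 and C8, and partner B is `O=C1[CH:6]=[CH:3]C(=O)C(Cl)=C1`, which bears C3 and C6. In partner A the carbon C8 bears an ethyl group and is drawn with a triple bond to N1, which bears a formal positive charge; O2, on N1, bears the formal negative one. Partner B is a six-membered ring with two carbonyl groups and two ring double bonds. One of these double bonds bears a chlorine atom; the other, C3-C6, bears only hydrogen atoms and is the one that reacts. C8-C3 forms and O2-C6 forms, so a five-membered ring closes onto the six-membered one in the product `CC[C:8]1=[N:1][O:2][C@H:6]2C(=O)C=C(Cl)C(=O)[C@@H:3]12`. In the drawing C8-N1 drops to a double bond. Likewise C3-C6 drops to a single bond.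

From these structures the forecaster reasoned that both new bonds would close in a single step. It mistook C8 for the nucleophilic end of partner A; in a nitrile oxide that end is the oxygen. It reasoned that the reacting double bond of partner B, conjugated to a carbonyl group at each carbon, should be poor in electrons. The carbon end was therefore expected to attack ahead of the oxygen end, so the carbon-carbon contact should be the shorter of the two at the saddle point. For the barrier, the forecaster argued that the frontier interaction between the two partners should be favourable, and that the height should lie where activated additions of this type usually lie. It expected the count from the complex to add something, since stabilisation in the complex would have to be given up on approach. The ethyl group was expected to cost next to nothing. The chlorine atom, remote from the reacting atoms, was expected to act only electronically and to take a touch off the barrier. On the position of the saddle point, the forecaster assumed that additions of this kind would have it about midway along the path, with both new bonds still long against their product values.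

The geometry comes before any energy. The reacting atoms form a ring of five atoms at the saddle point, and the path runs in one stage. For the carbon-carbon contact the optimised structure has C8-C3 measuring 2.14 Å at the transition state; the same bond ends as C8-C3 measuring 1.53 Å at the product end of the path. The blind forecast of 2.18 Å for C8-C3 at the transition state was 0.04 Å too long, which counts as a hit. The carbon-oxygen contact is found as O2-C6 measuring 2.20 Å, against O2-C6 measuring 1.46 Å at the product end of the path. On this second distance, the blind forecast of 2.42 Å for O2-C6 at the transition state was 0.22 Å too long.

How far the bonding itself has come needs a definition: by bond order is meant the Wiberg bond order in the IAO basis, by charge the IAO charge, at B3LYP-D3(BJ)/def2-SVP. In these terms, C8-C3 has covered 34% of the way to its product bond order at the transition state, and O2-C6 has covered 29% of the way to its product bond order. The calculation also reports a synchronicity of 0.92 at the transition state. Among the bonds of the reactants, the saddle point shows a bond order of 2.09 for C8-N1 at the transition state, a bond order of 1.48 for C3-C6 and a bond order of 1.39 for N1-O2. On average the two forming bonds stand at 32% of their change in bond order. As to where the saddle point lies on the path, the blind forecast that the transition state would be central does not hold: the transition state is early.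

What the two partners bring to the encounter can be stated in orbital terms: the gap from the HOMO of partner A to the LUMO of partner B at B3LYP-D3(BJ)/def2-SVP, 2.9 eV, is smaller than the gap from the HOMO of partner B to the LUMO of partner A at B3LYP-D3(BJ)/def2-SVP, 8.3 eV. In charge, partner A has given up 0.10 e of charge at the transition state.

The energies need their convention: barriers are counted from the complex of the two partners; unless something else is named they are given in electronic energy, in the gas phase, at ωB97M-V/def2-TZVP//B3LYP-D3(BJ)/def2-SVP. Reshaping the partners has a price, and the electronic distortion energy of partner A at B3LYP-D3(BJ)/def2-SVP in the gas phase, 20.6 kcal/mol, is larger than that of partner B, 5.5 kcal/mol. Set against this cost is an electronic interaction energy of -25.0 kcal/mol between the two distorted partners at the transition state at B3LYP-D3(BJ)/def2-SVP in the gas phase. Across the whole step the computed path has a reaction energy of -31.7 kcal/mol in electronic energy between the minima at the two ends of the path at ωB97M-V/def2-TZVP//B3LYP-D3(BJ)/def2-SVP in the gas phase. The climb itself comes out as a barrier of 15.4 kcal/mol in electronic energy above the complex of the two partners at ωB97M-V/def2-TZVP//B3LYP-D3(BJ)/def2-SVP in the gas phase. The blind forecast of 14.0 kcal/mol for the barrier in electronic energy above the complex of the two partners at ωB97M-V/def2-TZVP//B3LYP-D3(BJ)/def2-SVP in the gas phase was 1.4 kcal/mol too low, which counts as a hit.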